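Which bonds have to be made and broken in `CS[C@@H]1[C@H](C)[C@@H:1]2[CH:4]=[N:8][C@@:2]1(C)[N:3]=[N:7]2>>CS[C@@H]1[C@H](C)[CH:1]=[CH:4][N:8]=[C:2]1C.[N:7]#[N:3]`? Reading the labels, C2-N3 breaks and N7-C1 breaks, and no pair of atoms that is unbonded on the left becomes bonded on the right. The rest is a change of order within bonds that already exist: N3-N7 rises to a triple bond in `N#N`, C2-N8 rises to a double bond, C1-C4 rises to a double bond, and C4-N8 drops to a single bond. The step drawn here, read from left to right, is a retro-Diels-Alder loss of dinitrogen from the bicyclic adduct of an azine and an alkene.

What has to be known next is how high the saddle point between the two ends stands, and a sceptic asks at once what that height means. Height of what, counted from where, and by which method? The terms come ahead of any number: the level is ωB97M-V/def2-TZVP//B3LYP-D3(BJ)/def2-SVP in the gas phase and the energies are given in electronic energy, unless something else is named; a barrier is counted from the reactant at its lowest located minimum. On those terms the step faces a 9.7 kcal/mol barrier in electronic energy above the reactant at its lowest located minimum at ωB97M-V/def2-TZVP//B3LYP-D3(BJ)/def2-SVP in the gas phase.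

Is a bare electronic energy the quantity that is wanted? Zero-point energy is the vibrational energy that a molecule keeps even in its ground state, and the bare electronic energy leaves it out. With that term the step faces a 7.9 kcal/mol barrier in electronic energy with zero-point energy above the reactant at its lowest located minimum at ωB97M-V/def2-TZVP//B3LYP-D3(BJ)/def2-SVP in the gas phase. What do the thermal terms bring? Enthalpy brings an 8.2 kcal/mol barrier in enthalpy above the reactant at its lowest located minimum at ωB97M-V/def2-TZVP//B3LYP-D3(BJ)/def2-SVP in the gas phase. And free energy? The harmonic treatment brings a 7.7 kcal/mol barrier in free energy (harmonic, 1 atm) above the reactant at its lowest located minimum at ωB97M-V/def2-TZVP//B3LYP-D3(BJ)/def2-SVP in the gas phase. Does the choice of standard state move that figure? The other standard state brings a 7.7 kcal/mol barrier in free energy (harmonic, 1 M) above the reactant at its lowest located minimum at ωB97M-V/def2-TZVP//B3LYP-D3(BJ)/def2-SVP in the gas phase. What of the low modes? The treatment after Grimme brings a 7.7 kcal/mol barrier in free energy (low modes after Grimme, 1 atm) above the reactant at its lowest located minimum at ωB97M-V/def2-TZVP//B3LYP-D3(BJ)/def2-SVP in the gas phase, and its companion on the other standard state is a 7.7 kcal/mol barrier in free energy (low modes after Grimme, 1 M) above the reactant at its lowest located minimum at ωB97M-V/def2-TZVP//B3LYP-D3(BJ)/def2-SVP in the gas phase. The same question can be put at the level of the geometries themselves: going from electronic energy to free energy (harmonic, 1 atm) at B3LYP-D3(BJ)/def2-SVP in the gas phase lowers the barrier, counted from the reactant at its lowest located minimum, by 2.0 kcal/mol. For the low modes, going from electronic energy to free energy (low modes after Grimme, 1 atm) at B3LYP-D3(BJ)/def2-SVP in the gas phase lowers the barrier, counted from the reactant at its lowest located minimum, by 1.9 kcal/mol.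

Does the height depend on the electronic method? The geometries can stay as they are while only the energy is worked out anew. With the saddle point and the minima on both sides kept as optimised at B3LYP-D3(BJ)/def2-SVP, the barrier in electronic energy above the reactant at its lowest located minimum in the gas phase comes to 6.4 kcal/mol at B3LYP-D3(BJ)/def2-SVP, 5.1 kcal/mol at B3LYP-D3(BJ)/def2-TZVP, 10.1 kcal/mol at ωB97X-D/6-311+G(d,p), 10.0 kcal/mol at ωB97X-D/def2-TZVP and 9.7 kcal/mol at ωB97M-V/def2-TZVP. Taken one at a time against that starting point, in electronic energy in the gas phase, the change from B3LYP-D3(BJ)/def2-SVP to B3LYP-D3(BJ)/def2-TZVP//B3LYP-D3(BJ)/def2-SVP lowers the barrier, counted from the reactant at its lowest located minimum, by 1.3 kcal/mol. Next, in electronic energy in the gas phase, the change from B3LYP-D3(BJ)/def2-SVP to ωB97X-D/def2-TZVP//B3LYP-D3(BJ)/def2-SVP raises the barrier, counted from the reactant at its lowest located minimum, by 3.5 kcal/mol. In the third comparison, in electronic energy in the gas phase, the change from B3LYP-D3(BJ)/def2-SVP to ωB97X-D/6-311+G(d,p)//B3LYP-D3(BJ)/def2-SVP raises the barrier, counted from the reactant at its lowest located minimum, by 3.7 kcal/mol.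

One question remains: what happens to the barrier once a surrounding medium is switched on? In one case, going from the gas phase to a conductor-like polarizable continuum model of acetonitrile at B3LYP-D3(BJ)/def2-SVP, in electronic energy, raises the barrier, counted from the reactant at its lowest located minimum, by 1.7 kcal/mol. In a second, going from the gas phase to the SMD (solvation model based on density) continuum model of acetonitrile at B3LYP-D3(BJ)/def2-SVP, in electronic energy, raises the barrier, counted from the reactant at its lowest located minimum, by 2.1 kcal/mol. In a third, going from the gas phase to a conductor-like polarizable continuum model of toluene at B3LYP-D3(BJ)/def2-SVP, in electronic energy, moves the barrier, counted from the reactant at its lowest located minimum, by 0.9 kcal/mol, which counts as about the same.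

Where does the step lead, once the dinitrogen has gone? The step has a reaction energy in electronic energy between the minima at the two ends of the path at B3LYP-D3(BJ)/def2-SVP in the gas phase that comes to -38.1 kcal/mol. It has a reaction energy in electronic energy between the minima at the two ends of the path at ωB97M-V/def2-TZVP//B3LYP-D3(BJ)/def2-SVP in the gas phase that comes to -40.0 kcal/mol.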